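Notes to self on one step, drawn with labels: `FC(F)(F)c1ccc([N:8]=[N+:6]=[N-:3])cc1.c1coc([C:1]#[CH:7])n1>>FC(F)(F)c1ccc(-[n:8]2[n:6][n:3][c:1](-c3ncco3)[cH:7]2)cc1`. First thought of the forecaster on seeing these structures: the trifluoromethyl group on the aryl ring should pull electron density out of the azide, and the oxazole ring on the alkyne should be somewhat poor in electrons itself.

The step drawn here, read from left to right, is a 1,3-dipolar cycloaddition of an azide to an alkyne. Names for what comes below: partner A is `[N-:3]=[N+:6]=[N:8]c1ccc(C(F)(F)F)cc1`, which bears N3, N6 and N8, and partner B is `[CH:7]#[C:1]c1ncco1`, which bears C1 and C7.

Reading the drawing: N8 is the nitrogen on the aryl ring, N6 carries the formal plus charge, and N3 carries the formal minus charge at the open end of the chain. N8-N6 and N6-N3 are drawn as double bonds. The aryl ring has the azide and the trifluoromethyl group para to each other. C1 carries the oxazole ring, and C7 is the terminal carbon with its hydrogen. C7-C1 is drawn as a triple bond. The oxazole ring has five atoms, with its oxygen and its nitrogen both next to the carbon joined to C1. Two bonds form, N8-C7 and N3-C1, and they close a new ring of five atoms: N8, N6, N3, C1 and C7. In the product N6 sits between N8 and N3, and C7 keeps its hydrogen. The aryl ring stays on N8, the oxazole ring stays on C1, and no bond of the trifluoromethyl group is drawn as changing.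

Three things to track from here: the height of the barrier, the two distances at the saddle point, and where the saddle point sits on the path. The forecaster reasoned that neither partner would be polarized strongly toward the other, and that the interaction should be of the ordinary, weakly biased kind. The forecaster concluded that the barrier would sit at an ordinary height for this pairing, counted from the complex of the two partners. The forecaster expected N3-C1 to be slightly longer and less advanced than N8-C7, since C1 bears the oxazole ring. It pictured both forming bonds as still long at the saddle point, with the alkyne partly bent. The forecaster concluded that the transition state would lie roughly midway, which it called central.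

Now to the calculation, and to the geometry before any energy. Along the path the bonds change in one stage. On the aryl side, the optimised saddle point has an N8-C7 distance of 2.16 Å at the transition state. The forecast of 2.20 Å for N8-C7 was 0.04 Å too long, which counts as a hit. On the oxazole side, the same structure has an N3-C1 distance of 2.23 Å. The forecast of 2.32 Å for N3-C1 was 0.09 Å too long, which counts as a hit.

Distances are one reading of the saddle point, and a second reading comes next. By bond order is meant the Wiberg bond order in the IAO basis, by charge the IAO charge, at B3LYP-D3(BJ)/def2-SVP. The two forming bonds stand at an N8-C7 bond order of 0.28 at the transition state and an N3-C1 bond order of 0.27. The azide chain and the alkyne, for their part, show an N8-N6 bond order of 1.40, an N6-N3 bond order of 2.17 and a C7-C1 bond order of 2.46. Bond by bond, N8-C7 has made 23% of its change in bond order, and N3-C1 has made 21% of its change in bond order. Counted as progress, the two forming bonds have made 22% of their change in bond order on average. At the transition state, N8-C7 and N3-C1 are about equally far along, with a synchronicity of 0.97 at the transition state. The blind forecast that the transition state would be central does not hold: the saddle point is early.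

Next, what the two molecules pay to reach that geometry, which is where energies enter. The setting, unless another is named: free energy (harmonic, 1 atm), ωB97M-V/def2-TZVP//B3LYP-D3(BJ)/def2-SVP, the gas phase, with a barrier measured from the complex of the two partners. The electronic distortion energy of partner B at B3LYP-D3(BJ)/def2-SVP in the gas phase, 9.1 kcal/mol, is smaller than that of partner A, 17.0 kcal/mol. Against that cost stands an electronic interaction energy of -11.8 kcal/mol between the two distorted partners at the transition state at B3LYP-D3(BJ)/def2-SVP in the gas phase. On the orbital side, the gap from the HOMO of partner B to the LUMO of partner A at B3LYP-D3(BJ)/def2-SVP, 5.1 eV, is smaller than the gap from the HOMO of partner A to the LUMO of partner B at B3LYP-D3(BJ)/def2-SVP, 5.5 eV.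

The whole step comes to a reaction energy of -62.7 kcal/mol between the minima at the two ends of the path, in free energy (harmonic, 1 atm) at ωB97M-V/def2-TZVP//B3LYP-D3(BJ)/def2-SVP in the gas phase.

Last comes the height of the climb itself. One set of structures, the saddle point and the minima on both sides as optimised at B3LYP-D3(BJ)/def2-SVP, gives a barrier in free energy (harmonic, 1 atm) above the complex of the two partners in the gas phase of 23.2 kcal/mol at B3LYP-D3(BJ)/def2-SVP, 23.6 kcal/mol at B3LYP-D3(BJ)/def2-TZVP, 26.6 kcal/mol at M06-2X/6-311+G(d,p), 25.9 kcal/mol at ωB97X-D/def2-SVP and 25.3 kcal/mol at ωB97M-V/def2-TZVP. The blind forecast of 25.0 kcal/mol for the barrier in free energy (harmonic, 1 atm) above the complex of the two partners at ωB97M-V/def2-TZVP//B3LYP-D3(BJ)/def2-SVP in the gas phase was 0.3 kcal/mol too low, which counts as a hit.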